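`N#Cc1[c:7](ccc(CCOc2cc3oc(cc(c3c(c2)O)=O)C(O)=O)c1)[NH:6][C:4]([C:2](O)=[O:1])=[O:3]`

We begin at C4-N6, the link between the carbonyl carbon C4 and the nitrogen N6 in this molecule: `N#Cc1[c:7](ccc(CCOc2cc3oc(cc(c3c(c2)O)=O)C(O)=O)c1)[NH:6][C:4]([C:2](O)=[O:1])=[O:3]`. No bond forms or breaks: this is a rotation about the bond from carbon to nitrogen of an N-aryl amide. C4 carries O3 and the acid carbon C2, while N6 carries H6 and the ring carbon C7. A nitrile sits on the ring beside C7, and opposite C7 an ether chain leads to a fused ring system, which we leave aside. Structures and energies were produced by OrbMol v2 (a neural network potential).

The forecast was made blind, from the structures, the kind of step and a remark on the starting form, with no number in view. The forecaster read H6 on the O3 side as the less favoured cis amide, with the ring anti to O3 crowding the acid group and probably twisting it out of plane. The end, with C7 beside O3, looked like the usual trans amide, where H6 can reach towards O1 in a weak hydrogen bond, and the step was judged downhill. For the barrier, the forecaster weighed the electron-poor oxalyl carbonyl, which pulls on the nitrogen lone pair and stiffens the bond, against the ring, made poorer by its ortho nitrile, which competes for that pair and softens it. Starting from the cis form, already uphill, was taken to shorten the climb that a secondary anilide faces from its stable form. At the saddle, the forecaster pictured the nitrogen pyramidalising as the bond lost its double-bond character and stretched.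

Now we chalk up the calculation, geometry first, following the atoms on N6 around the axis. H6 and C7 trade places: H6 is on the side of O3 in the starting form, C7 in the final form. The dihedral angle O3-C4-N6-H6 passes from about 10° in the starting form to 70° at the top of the barrier and to about 180° in the final form. The dihedral angle O3-C4-N6-C7 passes from about -175° through -65° at the top of the barrier to about 0°. At the top of the barrier both groups on N6 lean toward O3, one on each face of the carbonyl plane. C4-N6 moves from 1.36 Å in the starting form to 1.43 Å at the top of the barrier and to 1.36 Å in the final form, and the forecast of 1.44 Å for the axis at the transition state was 0.01 Å too long. The sum of the three bond angles at N6 moves from 360° through about 345° at the top of the barrier to 360°. C4-O3 comes to 1.19 Å at the top of the barrier, against 1.21 Å in the starting form and 1.21 Å in the final form. C7-N6 turns as well on the way, and the group joined through C4-C2 turns as well. The departure from flat about C4-C2 goes from about 60° through about 70° at the top of the barrier to about 0°. The contact H6···O1 moves from 3.9 Å in the starting form to 3.9 Å at the top of the barrier and to 2.2 Å in the final form.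

Next comes the energy column on our board. Energies are gas-phase electronic energy, measured from the starting form, unless noted. We find a 13.4 kcal/mol barrier in electronic energy and a barrier of 12.7 kcal/mol in free energy (298 K, one atmosphere, Grimme's treatment of low modes). The path was followed from a single starting conformer. The guess for the barrier in electronic energy, 13.5 kcal/mol, was 0.1 kcal/mol too high. Only one of the two ways over the top was computed. That leaves 20.9 kcal/mol in electronic energy for the reverse step. The second minimum sits 7.5 kcal/mol below the first in electronic energy, and in free energy at 298 K, the end minus the start is -6.8 kcal/mol. The guess of -5.0 kcal/mol for end minus start in electronic energy proved 2.5 kcal/mol too high. OrbMol v2 approximates ωB97M-V/def2-TZVPD.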